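`C[N:3](C)Cc1ccco1.CC(=O)[CH2:7][Br:9]`

We have two bonds on the board, N3-C7 and C7-Br9, and one step that touches both: `C[N:3](C)Cc1ccco1.CC(=O)[CH2:7][Br:9]>>CC(=O)[CH2:7][N+:3](C)(C)Cc1ccco1.[Br-:9]`. N3-C7 forms and C7-Br9 breaks. The nitrogen N3 begins neutral, carrying two methyl groups and a methylene linked to a furan ring, and it ends with a formal positive charge. C7 is the methylene beside the ketone carbonyl, and Br9 ends as bromide with a formal negative charge.

As drawn, from left to right, this step is a Menshutkin reaction (an amine with an alkyl halide).

How high is the barrier of this step? Which number do we write down when one saddle point can be quoted in several kinds of energy, and from which zero do we count?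

Let us begin with the bare quantity. What follows is electronic energy at ωB97M-V/def2-TZVP on geometries from B3LYP-D3(BJ)/ma-def2-SVP (with p functions on hydrogen) in a conductor-like polarizable continuum model of acetonitrile wherever nothing else is named, with each barrier counted from the separated molecules; the geometries were optimised in that medium too. On that footing the saddle point carries a barrier of 8.9 kcal/mol in electronic energy above the separated molecules at ωB97M-V/def2-TZVP//B3LYP-D3(BJ)/ma-def2-SVP (with p functions on hydrogen) in a conductor-like polarizable continuum model of acetonitrile.

Now we walk along the kinds of energy. Zero-point energy is the next term on the board, and with it we reach a barrier of 10.6 kcal/mol in electronic energy with zero-point energy above the separated molecules at ωB97M-V/def2-TZVP//B3LYP-D3(BJ)/ma-def2-SVP (with p functions on hydrogen) in a conductor-like polarizable continuum model of acetonitrile. Enthalpy comes next, where the calculation finds a barrier of 10.5 kcal/mol in enthalpy above the separated molecules at ωB97M-V/def2-TZVP//B3LYP-D3(BJ)/ma-def2-SVP (with p functions on hydrogen) in a conductor-like polarizable continuum model of acetonitrile. With free energy we arrive at a barrier of 22.9 kcal/mol in free energy (harmonic, 1 atm) above the separated molecules at ωB97M-V/def2-TZVP//B3LYP-D3(BJ)/ma-def2-SVP (with p functions on hydrogen) in a conductor-like polarizable continuum model of acetonitrile. The treatment of the low modes is our next choice, and it brings us to a barrier of 23.9 kcal/mol in free energy (low modes after Grimme, 1 atm) above the separated molecules at ωB97M-V/def2-TZVP//B3LYP-D3(BJ)/ma-def2-SVP (with p functions on hydrogen) in a conductor-like polarizable continuum model of acetonitrile.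

A free energy of a dissolved species refers to a standard state, the fixed pressure or concentration at which that species is taken. Changing the standard state of the harmonic free energy gives a barrier of 21.0 kcal/mol in free energy (harmonic, 1 M) above the separated molecules at ωB97M-V/def2-TZVP//B3LYP-D3(BJ)/ma-def2-SVP (with p functions on hydrogen) in a conductor-like polarizable continuum model of acetonitrile. With the low-mode treatment, we write a barrier of 22.0 kcal/mol in free energy (low modes after Grimme, 1 M) above the separated molecules at ωB97M-V/def2-TZVP//B3LYP-D3(BJ)/ma-def2-SVP (with p functions on hydrogen) in a conductor-like polarizable continuum model of acetonitrile.

So far every number has started from the separated molecules. The two partners also form a complex, which gives us a second zero. From there we read a barrier of 13.9 kcal/mol in electronic energy above the complex of the two partners at ωB97M-V/def2-TZVP//B3LYP-D3(BJ)/ma-def2-SVP (with p functions on hydrogen) in a conductor-like polarizable continuum model of acetonitrile. For free energy we read a barrier of 15.6 kcal/mol in free energy (harmonic, 1 atm) above the complex of the two partners at ωB97M-V/def2-TZVP//B3LYP-D3(BJ)/ma-def2-SVP (with p functions on hydrogen) in a conductor-like polarizable continuum model of acetonitrile. Counted from the complex of the two partners the barrier in electronic energy at B3LYP-D3(BJ)/ma-def2-SVP (with p functions on hydrogen) in a conductor-like polarizable continuum model of acetonitrile is 6.9 kcal/mol higher than counted from the separated molecules. One caution: in a basis of this size each partner borrows the other's basis functions once the two are close, which lowers the complex and the transition state by a few kcal/mol against the separated molecules (basis-set superposition).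

Where does the step lead? The path has a -24.3 kcal/mol reaction energy in electronic energy between the minima at the two ends of the path at B3LYP-D3(BJ)/ma-def2-SVP (with p functions on hydrogen) in a conductor-like polarizable continuum model of acetonitrile. It also has a -23.6 kcal/mol reaction energy in electronic energy between the minima at the two ends of the path at ωB97M-V/def2-TZVP//B3LYP-D3(BJ)/ma-def2-SVP (with p functions on hydrogen) in a conductor-like polarizable continuum model of acetonitrile.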